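The bonds that have to be made and broken, named by their atom labels, are read from the reaction `C[CH:4]=[CH2:9].[H]/N=[CH:6]/C(C)=C\N>>[H]/N=[C:6](\C(C)=C/N)[CH:4](C)[CH3:9]`. The bonds that change in this step: a carbon-carbon bond forms, a carbon-hydrogen bond forms, a carbon-hydrogen bond breaks and a carbon-carbon double bond becomes a single bond; the members of its class, steps that start from two molecules, drawn from a public data set and recomputed here, share this pattern. Membership goes by the changing bonds and by which of them share an atom, not by what else the molecules bear; the largest member has 10 non-hydrogen atoms. One molecule is propene, whose double bond joins C4 to C9. C4 bears a methyl group and one hydrogen; C9 is the methylene end and bears two hydrogens. The other molecule is an unsaturated imine. Its imine carbon, C6, is doubly bonded to a nitrogen that carries one hydrogen, and it bears the hydrogen H6 and an alkenyl group. The attachment carbon of that group carries a methyl group and is doubly bonded to a carbon that bears an amino group. C6-H6 breaks, and H6 passes to the methylene end, where C9-H6 forms. C4-C6 forms in the same step, and C4-C9 drops to a single bond. At the saddle point the reacting atoms C4, C6, H6 and C9 form a ring of four atoms. In the product an isopropyl group stands on C6 in place of H6: C4 carries C6, its methyl group, C9 and one hydrogen, and C9 is now a methyl group with the former H6 among its three hydrogens. Both barriers are electronic energies in the gas phase, counted from the separated molecules, on geometries from B3LYP-D3(BJ)/def2-SVP. +3.7 kcal/mol: by so much this step's barrier moves from B3LYP-D3(BJ)/def2-SVP, 68.6 kcal/mol, to ωB97M-V/def2-TZVP, 72.3 kcal/mol. For that change the class's median is +3.6 kcal/mol over 86 steps computed alike; eight of ten lie between +1.1 kcal/mol and +5.8 kcal/mol; this step lies inside that span. The barrier at ωB97M-V/def2-TZVP of a next step computed alike is estimated by its barrier at B3LYP-D3(BJ)/def2-SVP with the class's median added, give or take 2.5 kcal/mol: in the class itself that held for eight of ten or more of the steps. Taken as it is, this step's barrier at B3LYP-D3(BJ)/def2-SVP misses the one at ωB97M-V/def2-TZVP by 3.7 kcal/mol; adding the median gives 72.2 kcal/mol and leaves 0.1 kcal/mol: within the allowance. This step is itself among the 86 steps counted.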